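`C[n:7]1[n:8][n:4][c:1](-c2ccc(C3CCC3)o2)[n:2]1`

Groups first, straight from the drawing. N7 carries a methyl group, while N2, N8 and N4 carry no substituent. C1 carries a furan ring, joined through a furan carbon next to the furan oxygen, and the other carbon next to that oxygen bears a cyclobutyl group. The step as drawn: `C[n:7]1[n:8][n:4][c:1](-c2ccc(C3CCC3)o2)[n:2]1>>C[N-:7][N+:2]#[C:1]c1ccc(C2CCC2)o1.[N:8]#[N:4]`.

The step drawn here, read from left to right, is a loss of dinitrogen from a 2-substituted tetrazole to a nitrile imine.

The reactant is one neutral molecule with no formal charges as drawn. Its tetrazole is a five-membered ring of four nitrogens and one carbon. Going round it from the methyl-bearing nitrogen: N7 is bonded to N8, N8 to N4, N4 to C1, C1 to N2, and N2 back to N7. Two ring bonds break, C1-N4 and N7-N8. N8 and N4 stay bonded to each other and each is cut from its other ring neighbour, so this pair departs as dinitrogen, `[N:8]#[N:4]`, with N8-N4 drawn as a triple bond. The other product, `C[N-:7][N+:2]#[C:1]c1ccc(C2CCC2)o1`, is an open chain. New in it are the triple bond C1-N2, a formal positive charge on N2 and a formal negative charge on N7. C1 now bears the furan ring and N2 and nothing else, and N7 bears the methyl group and a single bond to N2.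

Counted from the reactant at its lowest located minimum: electronic energies, gas phase, geometries from B3LYP-D3(BJ)/def2-SVP throughout. Between M06-2X/def2-TZVP and ωB97M-V/def2-TZVP this step's barrier moves by +0.7 kcal/mol: from 50.8 kcal/mol to 51.5 kcal/mol. Computed alike, 274 steps of its class show a median move of +1.1 kcal/mol; eight of ten are found in the span from +0.6 kcal/mol to +1.8 kcal/mol: this step lies inside that span. The class's median added to the barrier at M06-2X/def2-TZVP estimates the barrier at ωB97M-V/def2-TZVP for a next step computed alike, 0.7 kcal/mol being the allowance: the sum lay that near in eight of ten or more of the steps counted. Left as they are, this step's two barriers are 0.7 kcal/mol apart; after the median is added the sum, 51.9 kcal/mol, stands 0.4 kcal/mol away, within the allowance. This step is itself among the 274 steps counted.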